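The forecaster's first thought on seeing the two structures was of a double group transfer: a cyano group would pass from one nitrogen to another, while a hydrogen would pass between two carbons. Let us put the molecules on the board. Partner A is `C=C[N:1]([CH3:6])[C:5]#N`, which bears N1, C5, C6 and H6, and partner B is `[CH2:3]=[N:9]C`, which bears C3 and N9. In partner A, N1 carries a vinyl group, the cyano group through C5 and the methyl carbon C6, and H6 is one of the hydrogens on C6. In partner B, N9 carries a methyl group and is double-bonded to the methylene carbon C3. Two bonds form, C3-H6 and N9-C5, and two break, H6-C6 and C5-N1. C6-N1 rises to a double bond and C3-N9 drops to a single bond. We count around the board: C3, H6, C6, N1, C5 and N9 form a ring of six atoms at the transition state.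

We follow the forecaster from here. The forecaster reasoned that one imine and one cyanamide would become another imine and another cyanamide. It reasoned that reactants and products would be near mirror images of each other, so the transition state should lie roughly midway. The forecaster concluded that the position of the transition state would be central. The forecaster pictured the cyano carbon as able to take partial bonding from two nitrogens at once, and it pictured the lone pair on N9 as well placed to attack. The forecaster thought of the hydrogen shift as hydride-like, with electrons flowing continuously around the ring. The forecaster argued that a carbon-hydrogen bond of a methyl group, which it mistook for unactivated although the bond is α to nitrogen, and a nitrogen-carbon bond to the nitrile would both have to break in one step, and it judged that this should be costly. The forecaster inferred a definite figure for the barrier from that cost. The forecaster expected the forming carbon-hydrogen bond to be stretched as in a central hydride-type transfer. It expected the breaking bond between the cyano carbon and N1 to be stretched past a normal single bond, and it expected the two atoms to be still clearly interacting.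

Now we turn to what the calculation gives. Unless something else is named, an energy here is an electronic energy at ωB97M-V/def2-TZVP on geometries from B3LYP-D3(BJ)/def2-SVP in the gas phase, and a barrier is counted from the separated molecules. We begin with a 56.1 kcal/mol barrier in electronic energy above the separated molecules at B3LYP-D3(BJ)/def2-SVP in the gas phase. We can split that climb between the partners and their contact: the 68.3 kcal/mol of electronic energy to distort partner A, the 17.3 kcal/mol of electronic energy to distort partner B and the electronic interaction energy of -29.5 kcal/mol between them add up to the barrier of 56.1 kcal/mol in electronic energy above the separated molecules at B3LYP-D3(BJ)/def2-SVP in the gas phase. Side by side, the electronic distortion energy of partner B at B3LYP-D3(BJ)/def2-SVP in the gas phase, 17.3 kcal/mol, is smaller than that of partner A, 68.3 kcal/mol. On the orbital side of the board, the gap from the HOMO of partner A to the LUMO of partner B at B3LYP-D3(BJ)/def2-SVP, 6.1 eV, is smaller than the gap from the HOMO of partner B to the LUMO of partner A at B3LYP-D3(BJ)/def2-SVP, 6.8 eV. Our reference figure for the climb is a 66.5 kcal/mol barrier in electronic energy above the separated molecules at ωB97M-V/def2-TZVP//B3LYP-D3(BJ)/def2-SVP in the gas phase. The blind forecast of 38.0 kcal/mol for the barrier in electronic energy above the separated molecules at ωB97M-V/def2-TZVP//B3LYP-D3(BJ)/def2-SVP in the gas phase came out 28.5 kcal/mol too low. Across the whole step the calculation has a 1.6 kcal/mol reaction energy in electronic energy between the separate, relaxed molecules of the two sides at ωB97M-V/def2-TZVP//B3LYP-D3(BJ)/def2-SVP in the gas phase.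

Now the saddle point itself. Take the new bond to the migrating hydrogen: the optimised structure has a C3-H6 distance of 1.37 Å at the transition state. The forecast of 1.40 Å for C3-H6 came out 0.03 Å too long, which counts as a hit. On the other side of that hydrogen we write down an H6-C6 distance of 1.10 Å at the reactant end of the path and then an H6-C6 distance of 1.43 Å at the transition state. Across the ring, at the departing nitrogen, we write down a C5-N1 distance of 1.33 Å at the reactant end of the path and then a C5-N1 distance of 1.52 Å at the transition state. The forecast of 1.90 Å for C5-N1 came out 0.38 Å too long. For the new bond at the cyano carbon, the path has an N9-C5 distance of 1.49 Å and then an N9-C5 distance of 1.33 Å at the product end of the path.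

How far has each bond come at this point? The charges are IAO charges and the bond orders are of Wiberg's kind, in the IAO basis, at B3LYP-D3(BJ)/def2-SVP. Between the partners, partner B has given up 0.13 e of charge at the transition state, and partner A has taken up 0.13 e of charge at the transition state. Around the hydrogen, C3-H6 has made 51% of its change in bond order at the transition state, and H6-C6 has made 54% of its change in bond order. Around the cyano carbon, N9-C5 has made 71% of its change in bond order, and C5-N1 has made 32% of its change in bond order. Comparing within each pair, at the transition state, H6-C6 and C3-H6 are about equally far along, and N9-C5 is further along than C5-N1 at the transition state. Over the whole ring, the four forming and breaking bonds have made 52% of their change in bond order on average at the transition state. The blind forecast that the transition state would be central holds: this is a central transition state.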